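Start with the groups beside the bond that turns, in this molecule: `C1(c2[n:1][c:5]3[c:8]([cH:9]c(-c4c(onc4C)C)cc3[nH]2)-[c:3]2[c:6](no[c:4]2[CH3:7])[CH3:10])CC1`. Next to the axis, C4 bears a methyl group, C6 bears a methyl group, C9 bears a hydrogen and C5 belongs to a fused ring. The moving part is C3-C8, which joins a five-membered ring holding oxygen and nitrogen to the six-membered ring of a fused system. N1 is bonded to C5 and sits in the fused five-membered ring that carries the cyclopropyl group, and a second ring of the dimethyl kind hangs on the far side, at the carbon beyond C9. What does the bond do? What happens here is a rotation around the bond between two aromatic rings, by way of the flat form. Which atoms meet on the way through? In the flat form C6 lines up with C9, and C4 with C5. A second flat form, C6 beside C5, was left out. Everything below concerns the one passage you have just read, and all its figures have one origin. Energies and coordinates were computed with OrbMol v2 (a neural network potential).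

The forecaster saw a methyl group on each carbon flanking C3 and judged the methyl on C6 against H9 to be an ordinary contact of the kind found in a crowded biaryl. The methyl on C4 pointed toward N1, which carries no hydrogen and is splayed back from C8 by the fused five-membered ring, and the forecaster took that contact to be softer, perhaps even faintly attractive through the lone pair. The forecaster reasoned that the five-membered ring fanned its methyls outward, easing both contacts, and that a stretch of C3-C8 and some bending of the rings would absorb part of the remaining strain. Conjugation between the rings looked too weak to overcome the methyl contacts, and the forecaster therefore pictured a clearly twisted minimum that stopped short of perpendicular. The barrier through the plane was judged moderate, well above that of an unhindered biaryl and below that of a fully substituted axis between six-membered rings, with the methyl groups rotating to stagger their hydrogens during the passage.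

Set that reasoning beside the calculation. How far do the rings turn? The angle between the two ring planes reads 0° at the transition state, against about 45° before the turn and about 45° after the turn. On the twist at the start the forecaster said 55°, which is about 10° too wide. What happens at the axis itself? C3-C8 is 1.47 Å before the turn, 1.48 Å at the saddle and 1.47 Å after the turn. At the transition state the angle C3-C8-C9 comes to 120°; it is 122° before the turn and 122° after the turn. How tight do the contacts get? Where C6 passes C9, the nearest approach is H10···H9 at 2.05 Å. On the edge where C4 faces C5, the closest contact at the transition state is H7···N1 at 2.54 Å. What does the passage cost? Gas-phase electronic energy is meant, counted from the first minimum, if nothing else is said. The turn demands a climb of 6.1 kcal/mol in electronic energy to the saddle point, and it carries a free energy barrier of 8.1 kcal/mol at 298 K (low modes treated after Grimme). The path was followed from a single initial conformer. On the barrier in electronic energy the forecaster offered 10.0 kcal/mol, which is 3.9 kcal/mol too high. And the two ends of the turn? The end lies at 0.2 kcal/mol in electronic energy against the start, which counts as level. The free energy of the step at 298 K comes to 0.3 kcal/mol. What stands behind these figures? The potential was trained to match ωB97M-V with def2-TZVPD.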